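`C=[C:7]([C:6](=C)C)[NH:3]CN`

I start with the ring. Three atoms carry the whole event: N3, C6 and C7. In the reactant `C=[C:7]([C:6](=C)C)[NH:3]CN` the ring is open on one side. C7 sits in the middle. It is bonded to N3 and it is bonded to C6. N3 and C6 are not bonded to each other.

What else hangs on these atoms? C7 carries a terminal methylene by a double bond. C6 carries its own terminal methylene and a methyl group. N3 carries one hydrogen and the aminomethyl arm.

Now the product, `C=[C-:7][N@@H+:3](CN)[C:6](=C)C`. N3-C6 forms. C7-C6 breaks. N3 stays attached to C7 throughout. So the propenyl group built on C6 moves from carbon to nitrogen, one position over. The drawn charges tell me the price. N3 now has four substituents and a formal positive charge. C7 keeps two neighbours and bears a formal negative charge.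

I write down what is open. Do the two bonds change in a definite order? Where do the atoms stand at the beginning of the stretch in which the bonds change, and where at its end? Where on that stretch is the transition state? How high is the barrier?

I need conventions before any number. On bonding, bond orders are Wiberg bond orders in the IAO basis. On energies, barriers are counted from the minimum at the reactant end of the path; unless something else is named they are given in electronic energy, in the gas phase, at B3LYP-D3(BJ)/def2-SVP.

I go to the reactant end of the stretch. I look at the gap between N3 and C6, and at the carbon-carbon bond that has to go. The calculation gives me a clear snapshot: at 1% of the stretch of the path in which the bonds change the electronic energy at B3LYP-D3(BJ)/def2-SVP in the gas phase is 40.4 kcal/mol above the minimum at the reactant end of the path, with N3-C6 at 2.09 Å (bond order 0.09), C7-C6 at 1.51 Å (0.99).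

Next question: the sequence. Two bonds share the atom C6, and I want to know which one moves. The calculation settles it: along the path N3-C6 changes before C7-C6.

Now the top. I want its place on the stretch, and the calculation finds that the transition state lies at 64% of the stretch of the path in which the bonds change. I also want to see the three-membered ring there, both changing bonds side by side. In the calculation, at 64% of the stretch of the path in which the bonds change the electronic energy at B3LYP-D3(BJ)/def2-SVP in the gas phase is 93.5 kcal/mol above the minimum at the reactant end of the path, with N3-C6 at 1.52 Å (bond order 0.81), C7-C6 at 1.77 Å (0.54).

That is the summit, so I name its height properly. The calculation gives a barrier of 93.5 kcal/mol in electronic energy above the minimum at the reactant end of the path at B3LYP-D3(BJ)/def2-SVP in the gas phase. I check it with single points on the same geometries, and the calculation gives a barrier of 94.8 kcal/mol in electronic energy above the minimum at the reactant end of the path at ωB97M-V/def2-TZVP//B3LYP-D3(BJ)/def2-SVP in the gas phase.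

One thing remains. I move past the top to the product end of the stretch. I look at the same two distances again, and at the energy that goes with the charged pair of atoms N3 and C7. The calculation closes the walk: at 98% of the stretch of the path in which the bonds change the electronic energy at B3LYP-D3(BJ)/def2-SVP in the gas phase is 83.9 kcal/mol above the minimum at the reactant end of the path, with N3-C6 at 1.48 Å (bond order 0.93), C7-C6 at 2.18 Å (0.09).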